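In `[H]/N=[C:8](\C)[N:7](N)/[C:4](C)=[N:6]/C>>[H]/N=[C:8](\C)[N:6](C)/[C:4](C)=[N:7]/N`, the groups on and next to the reacting atoms can be read off the drawing: C8 holds a methyl group and an imino group whose nitrogen bears one hydrogen, C4 holds a methyl group, N7 holds an amino group, and N6 holds a methyl group. The bonds that change in this step: a carbon-nitrogen bond forms, a carbon-nitrogen bond breaks, a carbon-nitrogen single bond becomes a double bond and a carbon-nitrogen double bond becomes a single bond; the members of its class, steps that start from one molecule, drawn from a public data set and recomputed here, share this pattern. Of a structure only the changing bonds, and which of them have an atom in common, decide on membership; 9 non-hydrogen atoms is the largest member's size. The reactant is a neutral open chain and an isomer of the product. N7 is its central atom, joined by single bonds to both C8 and C4, and C4 is joined to N6 by a double bond. C8 and N6 have no bond to each other in the reactant; the path between them runs through N7 and C4. In the step, C8 exchanges N7 for N6 as its nitrogen neighbour: the new bond C8-N6 forms and N7-C8 breaks. N7-C4 rises to a double bond, and C4-N6 drops to a single bond. At the saddle point, C8, N7, C4 and N6 form a ring of four atoms. The product is centred on N6, which bears its methyl group and single bonds to C8 and C4, while N7, now doubly bonded to C4, bears the amino group. The two barriers told here count from the minimum at the reactant end of the path; in this class one molecule passes through the saddle point; all at B3LYP-D3(BJ)/def2-SVP, geometries and harmonic frequencies too, as an ideal gas at 298.15 K and 1 atm. From electronic to Gibbs free energy a barrier adds three changes: zero-point energy, thermal enthalpy, and entropy times minus the temperature. A correction of -0.6 kcal/mol leads from this step's barrier of 42.7 kcal/mol in electronic energy to 42.1 kcal/mol in free energy. 76 steps of the class are counted: their median correction is -1.8 kcal/mol, and four of five run from -3.2 kcal/mol to -0.7 kcal/mol; this step's correction lies over that range. With only the electronic barrier of a further step in hand: take off 1.8 kcal/mol, keep 1.4 kcal/mol as margin; at least four of five counted steps lay inside. Applied here the rule yields 40.9 kcal/mol, the calculation 42.1 kcal/mol; that leaves 1.2 kcal/mol, which is inside the margin; the margin is the greater distance from the median to an end of the range, so a step past the end nearer the median may still fall inside it.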